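Which bonds have to go in `O=[C:2]1[CH2:4]/[C:6](=C\Cc2ccccc2)[O:8]1>>O=[C:2]=[O:8].C(Cc1ccccc1)=[C:6]=[CH2:4]`? You break two of them, C4-C2 and O8-C6, while C4-C6 and C2-O8 each rise to a double bond.

As drawn, from left to right, this step is a loss of carbon dioxide from a 4-alkylidene beta-lactone to an allene.

What are you looking at on the left? `O=[C:2]1[CH2:4]/[C:6](=C\Cc2ccccc2)[O:8]1` is a lactone with a four-membered ring. Go round that ring and you meet C2, the carbonyl carbon, with its carbonyl oxygen outside the ring; then C4, a methylene carbon with two hydrogens; then C6, which carries the alkylidene double bond; then O8, the ring oxygen, joined back to C2. The other end of that double bond is a carbon with one hydrogen and a benzyl group, which is a methylene carbon bearing a phenyl ring.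

Is any pair of atoms bonded on the right and unbonded on the left? You find none: each bond on the right joins atoms already joined on the left.

And what stands on the right? Two molecules, where the left has one. `O=[C:2]=[O:8]` is carbon dioxide, with C2 between O8 and the former carbonyl oxygen and double-bonded to each. `[CH2:4]=[C:6]=CCc1ccccc1` is the allene: C6 is its middle carbon, with C4 as a methylene end on one side and the carbon bearing the benzyl group on the other.

Both levels are run on one set of geometries, from B3LYP-D3(BJ)/def2-SVP; the comparison is of electronic energies in the gas phase; by reaction energy is meant the difference between the separate, relaxed molecules of the two sides.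

For this step the calculation gives a reaction energy of -2.3 kcal/mol at B3LYP/def2-SVP and of 0.9 kcal/mol at B3LYP-D3(BJ)/def2-SVP; the shift is +3.2 kcal/mol; so the reaction energy changes sign with the level.

Within the class, over 60 counted steps, shifts run from +2.9 kcal/mol to +4.5 kcal/mol in eight cases of ten, with a median of +3.3 kcal/mol; among those counted, this step lies inside that span.

As to a further step of the class, its reaction energy at B3LYP/def2-SVP plus 3.3 kcal/mol stands for the one at B3LYP-D3(BJ)/def2-SVP, with a margin of 1.2 kcal/mol, as far as that span reaches from the median; the margin is on the shift between the two levels alone, not on how accurate either level is.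

For this step the rule yields -2.3 kcal/mol plus 3.3 kcal/mol, that is 1.0 kcal/mol; at B3LYP-D3(BJ)/def2-SVP the calculation gives 0.9 kcal/mol; the difference, 0.1 kcal/mol, is inside the margin.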